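In `c1c2n(c(=O)oc2cc(NC(=O)CC[N:5](C)Cc2ccccc2)c1)C.C[CH2:7][Br:2]>>Cn1c(=O)oc2cc(NC(=O)CC[N@+:5](C)(Cc3ccccc3)[CH2:7]C)ccc21.[Br-:2]` the bonds to account for are N5-C7, which forms, and C7-Br2, which breaks. The drawing shows an SN2 attack on an alkyl halide by a tertiary amine.

What do the drawn structures settle? N5 in the substrate has three carbon neighbours: a methyl group, a benzyl group and a two-carbon chain that runs to the amide. The amide nitrogen sits on a benzene ring fused to a five-membered ring. In the product N5 has four carbon neighbours and a formal positive charge, and Br2 stands alone as bromide with a negative charge. C7 in the bromoethane is a methylene carbon that carries a methyl group and Br2. The drawing settles nothing beyond that, and a sceptic has to ask what the saddle point looks like.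

Two distances serve as references: the calculation gives C7-Br2 at 1.97 Å at the reactant end of the path and an N5-C7 distance of 1.52 Å in the path's last minimum. How far apart are the reacting atoms at the saddle point? The optimised structure has lengths of 2.10 Å for N5-C7 and 2.50 Å for C7-Br2 at the saddle. Do the three reacting atoms stand in one line there? The calculation places N5-C7-Br2 at 152° in the transition structure.

A distance alone leaves open how much of each bond exists, and that has to be asked separately. For what comes next, GFN2-xTB gave charges and Wiberg bond orders. The saddle point has N5-C7 with a bond order of 0.30 in the transition structure and C7-Br2 with a bond order of 0.55.

Which of the two molecules gives electrons, and which receives them? The substrate has given up charge at the transition state, and the bromoethane has taken up charge at the transition state.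

One question remains open: what is the barrier?

A neural network potential named OrbMol v2 supplied both geometries and energies. Here barriers count from the isolated molecules, as gas-phase electronic energy, unless noted. This step has a barrier of 18.8 kcal/mol. The path was traced from one starting conformer. The potential approximates ωB97M-V/def2-TZVPD.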